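On the left of `N[C:3]1=[C:8]([OH:7])[CH2:9]N=N1>>[H]/[O+:7]=[C-:8]\[C:3]1(N)N=N[CH2:9]1`, C3 carries an amino group, C8 carries a hydroxyl group through O7, and C9, next to C8, is a methylene group. Sorted by what happens to the bonds, this step stands with steps that start from one molecule, from a public data set, recomputed alike, in which likewise a carbon-carbon bond forms, a carbon-carbon bond breaks, a carbon-oxygen single bond becomes a double bond and a carbon-carbon double bond becomes a single bond. For the class it counts which bonds change and which of them share an atom, nothing else in the molecule; no member has more than 10 non-hydrogen atoms. The starting molecule is a five-membered ring of three carbons and two nitrogens. C3 and C8 share the carbon-carbon double bond of that ring, the two nitrogens share a double bond, and one nitrogen is bonded to C3, the other to C9. In the step, C9-C3 forms and C9-C8 breaks. C8-C3 drops to a single bond, and C8-O7 rises to a double bond. At the saddle point three of the four labelled atoms form a ring, and the other labelled atom lies outside it. What is new in the product is a four-membered ring of C3, C9 and the two nitrogens. C3 now bears the amino group and, outside that ring, C8. C8 has two neighbours, C3 and O7, and a formal negative charge. O7 bears the hydrogen and a formal positive charge. The geometries come from B3LYP-D3(BJ)/def2-SVP; the barriers, electronic energies in the gas phase, count from the minimum at the reactant end of the path. Between B3LYP/def2-SVP and B3LYP-D3(BJ)/def2-SVP this step's barrier moves by -0.3 kcal/mol: from 89.4 kcal/mol to 89.1 kcal/mol. In its class, 73 steps computed alike, the same change comes to -0.4 kcal/mol in the median and to between -0.9 kcal/mol and +0.3 kcal/mol in eight of ten: this step lies inside that span. A small median move, -0.4 kcal/mol: the allowance is what to mind; for a next step of this class computed alike, add the class's median to its barrier at B3LYP/def2-SVP and allow 0.7 kcal/mol either way for the barrier at B3LYP-D3(BJ)/def2-SVP: in the class itself that held for eight of ten or more of the steps. With nothing added this step's barriers at B3LYP/def2-SVP and at B3LYP-D3(BJ)/def2-SVP lie 0.3 kcal/mol apart; adding the median gives 89.0 kcal/mol and leaves 0.1 kcal/mol: within the allowance. The 73 steps counted include this step.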